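`c1(CN(C(=O)C(F)(F)F)c2c(cccc2)[C:7](=[CH2:5])n2cncc2)ccc(Cl)cc1.F[C:2](F)F`

The bonds to look at are C5-C2 and C5-C7 in `c1(CN(C(=O)C(F)(F)F)c2c(cccc2)[C:7](=[CH2:5])n2cncc2)ccc(Cl)cc1.F[C:2](F)F>>c1(Cl)ccc(cc1)CN(C(=O)C(F)(F)F)c1c(cccc1)[C:7]([CH2:5][C:2](F)(F)F)n1cncc1`. C5-C2 forms between the methylene carbon of the substrate and the carbon of the trifluoromethyl radical. C5-C7 falls to a single bond. No bond is drawn as breaking.

The step is an attack of a carbon radical on the unsubstituted end of a vinyl arene.

What sits on the reacting atoms? C5 carries two hydrogens and nothing else. C2 carries three fluorines. C7 carries an imidazole ring, bonded through nitrogen, and a benzene ring. Next to the point where C7 is attached, that benzene ring bears a nitrogen with a trifluoroacetyl group and a chlorobenzyl group. In the product as drawn, C7 is the radical carbon.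

Two questions come from these structures. How close are the two carbons at the transition state, and how much has the double bond changed there?

The optimised saddle point shows a C5-C2 distance of 2.54 Å in the transition state and C5-C7 at 1.34 Å in the transition state. For the double bond, the two sides of the step offer C5-C7 at 1.33 Å at the path's start and C5-C7 at 1.49 Å in the path's last minimum. The new bond itself comes out with C5-C2 at 1.52 Å in the path's last minimum.

What does this geometry cost in energy? For the numbers here, the zero is the partners' complex, with gas-phase electronic energy. Both geometries and energies are those of the neural network potential OrbMol v2.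

How high is the climb? The two partners face a barrier that comes to 1.1 kcal/mol. One conformer and arrangement of the partners was followed, and a lower one may exist.

And where does the step finish? The calculation yields a -43.4 kcal/mol reaction energy between the minima at either end. The potential aims to copy ωB97M-V in def2-TZVPD.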